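`C[C:4]1=[CH:8][S:9][C@H:3]1OC(F)(F)F>>C/[C:4]([CH:8]=[S:9])=[CH:3]\OC(F)(F)F`

`CC(C)O[C@@H:3]1[C:4](C)=[CH:8][S:9]1>>CC(C)O/[CH:3]=[C:4](\C)[CH:8]=[S:9]`

As drawn, from left to right, either reaction is a four-electron ring opening of a 2H-thiete.

The two structures differ in a single group, the one on C3: the trifluoromethoxy member carries a trifluoromethoxy group there, and the isopropoxy member carries an isopropoxy group. Each reactant is a four-membered ring of one sulfur atom and three carbon atoms, with one double bond in the ring. In both members C3 is the saturated ring carbon, bonded to S9, to C4, to one hydrogen and to the oxygen atom of the varied group. C4 bears a methyl group and is joined by the ring double bond to C8, and C8 bears one hydrogen and is bonded to S9. The drawn change is the same in both reactions. S9-C3 breaks, which opens the ring, and no bond forms. S9-C8 rises to a double bond, C4-C3 rises to a double bond, and C8-C4 drops to a single bond. The varied group stands directly on C3, an atom that loses a bond. Each product is an open-chain thioaldehyde in which C3 still carries its hydrogen and the varied group.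

At 1.0 kcal/mol or less a gap counts as too close to call; both members' barriers are counted from the reactant at its lowest located minimum; one set of geometries, from B3LYP-D3(BJ)/def2-SVP, serves both levels; all barriers here are electronic energies in the gas phase.

At B3LYP-D3(BJ)/def2-SVP the calculation gives 16.3 kcal/mol for the trifluoromethoxy member and 8.8 kcal/mol for the isopropoxy member; the gap is 7.5 kcal/mol, and the lower barrier is the isopropoxy member's.

The barriers at B3LYP-D3(BJ)/def2-TZVP are 16.8 kcal/mol for the trifluoromethoxy member and 9.1 kcal/mol for the isopropoxy member: the two lie 7.7 kcal/mol apart, and the isopropoxy member has the lower barrier.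

From B3LYP-D3(BJ)/def2-SVP to B3LYP-D3(BJ)/def2-TZVP the trifluoromethoxy member's barrier moves by +0.5 kcal/mol and the isopropoxy member's by +0.3 kcal/mol; with its sign, as the isopropoxy member's barrier less the trifluoromethoxy member's, the gap reads -7.5 kcal/mol and then -7.7 kcal/mol: a move of 0.2 kcal/mol.

Among 120 counted pairs that 97 reactions of the class form, barriers move by 0.2 kcal/mol in the median, gaps by 0.3 kcal/mol, each taken without its sign; in eight of ten pairs the gap moves by 0.6 kcal/mol at most; of the 76 pairs with a called gap at B3LYP-D3(BJ)/def2-SVP the order is the same at B3LYP-D3(BJ)/def2-TZVP for 70, the other way round for none and too close to call for 6; this pair is among those counted.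

Should a further pair of this class come up, the gap at B3LYP-D3(BJ)/def2-TZVP is estimated as the gap at B3LYP-D3(BJ)/def2-SVP, plus or minus 0.6 kcal/mol in eight cases of ten; a barrier by itself moves by 0.2 kcal/mol in the median, no further than a gap (0.3 kcal/mol); what is counted is what the change of level does to a pair's gap, not the error of either level.

The gap of this pair moves by 0.2 kcal/mol, which lies within the 0.6 kcal/mol that covers eight cases of ten; and the order stands: the lower barrier is the isopropoxy member's at B3LYP-D3(BJ)/def2-SVP and at B3LYP-D3(BJ)/def2-TZVP.

How often such an estimate holds was counted on some computed cases of the class; for further cases it may hold less often.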